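What sits on the reacting atoms? In the diene `[CH2:4]=[CH:3]/[CH:7]=[CH:1]/Br` the bromine stands on C1, one end of the four-carbon chain, and C4 at the other end is a plain methylene carbon. In `[CH2:6]=[CH:8]C(=O)NC` the N-methyl amide group stands on C8, and C6 is the unsubstituted methylene end. C4-C6 forms and C1-C8 forms, so a six-membered ring closes in which the bromine and the amide group stand on neighbouring carbons. Inside the diene, C3-C7 rises to a double bond while C3-C4 and C1-C7 drop to single bonds, and in the alkene C6-C8 drops to a single bond.

What would one expect from these structures alone? The forecaster reasoned that the nitrogen lone pair weakens the pull of the carbonyl group on the alkene. It thought that bromine gives and takes electrons at once, so that the diene should be poorly matched to its partner. The forecaster also expected the two substituents on adjacent carbons to cost something, and it concluded that the climb should exceed that of an unsubstituted diene with a simple enal. For the reaction energy the forecaster argued that trading two pi bonds for two sigma bonds should release much energy, and that lost conjugation would take some back.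

How high is the climb? A convention comes before any number: what follows is electronic energy at ωB97M-V/def2-TZVP on geometries from B3LYP-D3(BJ)/def2-SVP in the gas phase wherever nothing else is named, with each barrier counted from the separated molecules. For the endo saddle point with its ring of six reacting atoms the calculation finds a 16.0 kcal/mol barrier in electronic energy above the separated molecules at ωB97M-V/def2-TZVP//B3LYP-D3(BJ)/def2-SVP in the gas phase. The blind forecast of 23.0 kcal/mol for the barrier in electronic energy above the separated molecules at ωB97M-V/def2-TZVP//B3LYP-D3(BJ)/def2-SVP in the gas phase lies 7.0 kcal/mol over the calculated value. As for the product side, the blind forecast of -40.0 kcal/mol for the reaction energy in electronic energy between the separate, relaxed molecules of the two sides at ωB97M-V/def2-TZVP//B3LYP-D3(BJ)/def2-SVP in the gas phase lies 9.0 kcal/mol over the calculated value.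

What does the kind of energy do to this number? Zero-point energy is the vibrational energy that a molecule keeps even in its lowest state. With it included the result is an 18.0 kcal/mol barrier in electronic energy with zero-point energy above the separated molecules at ωB97M-V/def2-TZVP//B3LYP-D3(BJ)/def2-SVP in the gas phase. The enthalpy version is a 17.0 kcal/mol barrier in enthalpy above the separated molecules at ωB97M-V/def2-TZVP//B3LYP-D3(BJ)/def2-SVP in the gas phase. The step to free energy is next: going from electronic energy to free energy (harmonic, 1 atm) at B3LYP-D3(BJ)/def2-SVP in the gas phase raises the barrier, counted from the separated molecules, by 15.7 kcal/mol. With the standard state changed, the same saddle point shows a 29.8 kcal/mol barrier in free energy (harmonic, 1 M) above the separated molecules at ωB97M-V/def2-TZVP//B3LYP-D3(BJ)/def2-SVP in the gas phase. Treating the low modes after Grimme leaves a 30.3 kcal/mol barrier in free energy (low modes after Grimme, 1 M) above the separated molecules at ωB97M-V/def2-TZVP//B3LYP-D3(BJ)/def2-SVP in the gas phase.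

From where is the count taken? The two partners can meet in a complex, and from that zero the computed value is a 20.2 kcal/mol barrier in electronic energy above the complex of the two partners at ωB97M-V/def2-TZVP//B3LYP-D3(BJ)/def2-SVP in the gas phase.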